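Bonds to make and break in `FC(F)[CH2:6][OH:4].COC(=O)c1ccc([N:7]=[CH2:1])cc1>>FC(F)[CH:6]=[O:4].COC(=O)c1ccc([NH:7][CH3:1])cc1`: H6-C1 and H4-N7 form, H6-C6 and O4-H4 break. Read it atom by atom. In the alcohol `[OH:4][CH2:6]C(F)F`, C6 carries O4, H6 and the difluoromethyl group, and H4 sits on O4. In the imine `[CH2:1]=[N:7]c1ccc(C(=O)OC)cc1`, C1 is a methylene end joined by a double bond to N7, and N7 stands on a benzene ring with the methyl ester group in the para position. So H6 travels from C6 to C1, and H4 travels from O4 to N7. C6-O4 rises to a double bond, which leaves the aldehyde `O=CC(F)F`. C1-N7 drops to a single bond, which leaves the secondary amine `CNc1ccc(C(=O)OC)cc1`.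

The step drawn here, read from left to right, is an uncatalysed transfer of two hydrogens from an alcohol to an imine.

What is open? How high is the saddle point of this step? Which sign does the energy of the whole step have? And how far does each number differ from level to level on the same geometries?

Geometry first. The saddle point and the minima on both sides were optimised at B3LYP-D3(BJ)/def2-SVP. Every other level in these notes is a single point on those geometries. Convention for what comes next: here the level is B3LYP-D3(BJ)/def2-SVP in the gas phase, energies are told in electronic energy and a barrier is measured from the separated molecules, save where something else is named. For the saddle point the calculation finds a barrier of 16.0 kcal/mol in electronic energy above the separated molecules at B3LYP-D3(BJ)/def2-SVP in the gas phase. The whole step comes with a -7.2 kcal/mol reaction energy in electronic energy between the separate, relaxed molecules of the two sides at B3LYP-D3(BJ)/def2-SVP in the gas phase.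

Now the basis set: same functional, same geometries, and B3LYP-D3(BJ)/def2-TZVP as the level. What does the saddle point cost there? On those geometries the calculation yields a barrier of 22.7 kcal/mol in electronic energy above the separated molecules at B3LYP-D3(BJ)/def2-TZVP//B3LYP-D3(BJ)/def2-SVP in the gas phase. Over the whole step there is a -5.1 kcal/mol reaction energy in electronic energy between the separate, relaxed molecules of the two sides at B3LYP-D3(BJ)/def2-TZVP//B3LYP-D3(BJ)/def2-SVP in the gas phase. Set against B3LYP-D3(BJ)/def2-SVP, B3LYP-D3(BJ)/def2-TZVP//B3LYP-D3(BJ)/def2-SVP raises the barrier, counted from the separated molecules, by 6.7 kcal/mol; both barriers are in electronic energy in the gas phase.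

Then the other functional, keeping the basis set of the optimisation: ωB97X-D/def2-SVP. What comes out for the saddle point on those geometries? The saddle point now carries a barrier of 20.9 kcal/mol in electronic energy above the separated molecules at ωB97X-D/def2-SVP//B3LYP-D3(BJ)/def2-SVP in the gas phase. For the step as a whole, the calculation has a -8.1 kcal/mol reaction energy in electronic energy between the separate, relaxed molecules of the two sides at ωB97X-D/def2-SVP//B3LYP-D3(BJ)/def2-SVP in the gas phase. Set against B3LYP-D3(BJ)/def2-SVP, ωB97X-D/def2-SVP//B3LYP-D3(BJ)/def2-SVP raises the barrier, counted from the separated molecules, by 4.9 kcal/mol; both barriers are in electronic energy in the gas phase.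

One pairing remains, the other functional with the other basis set: ωB97X-D/def2-TZVP. What are the two numbers here? The saddle point stands at a barrier of 26.5 kcal/mol in electronic energy above the separated molecules at ωB97X-D/def2-TZVP//B3LYP-D3(BJ)/def2-SVP in the gas phase. The two sides of the step are separated by a -6.2 kcal/mol reaction energy in electronic energy between the separate, relaxed molecules of the two sides at ωB97X-D/def2-TZVP//B3LYP-D3(BJ)/def2-SVP in the gas phase. Set against B3LYP-D3(BJ)/def2-SVP, ωB97X-D/def2-TZVP//B3LYP-D3(BJ)/def2-SVP raises the barrier, counted from the separated molecules, by 10.5 kcal/mol; both barriers are in electronic energy in the gas phase.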